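`COC(=O)C[N+:4](=[CH2:3])[O-:6].C/[CH:1]=[CH:9]/C=O`

Let us start with the bonds. C3-C9 forms and O6-C1 forms, and that is all that has to be made between `COC(=O)C[N+:4](=[CH2:3])[O-:6]` and `C/[CH:1]=[CH:9]/C=O`. In the drawing C3-N4 drops to a single bond, and C9-C1 drops to a single bond as well. Nothing is marked as breaking. C3, N4 and O6 come from one molecule, C9 and C1 from the other, so the product `COC(=O)C[N:4]1[CH2:3][C@H:9](C=O)[C@@H:1](C)[O:6]1` holds a ring of five atoms. At the saddle point the reacting atoms form a ring of five atoms too, and the geometry we have is the exo one, with the aldehyde carbonyl group s-trans to the reacting C9-C1 double bond.

Now we ask what we mean when we say the barrier of this step. How high is it in each kind of energy? And from which starting point do we count it?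

We need a convention before any energy goes on the board: energies are given in electronic energy at ωB97M-V/def2-TZVP//B3LYP-D3(BJ)/def2-SVP in the gas phase, unless something else is named, and a barrier is counted from the separated molecules. In that convention the calculation gives a barrier of 10.4 kcal/mol in electronic energy above the separated molecules at ωB97M-V/def2-TZVP//B3LYP-D3(BJ)/def2-SVP in the gas phase.

We walk along the kinds of energy from there. With the vibrational ground state included we have a barrier of 12.5 kcal/mol in electronic energy with zero-point energy above the separated molecules at ωB97M-V/def2-TZVP//B3LYP-D3(BJ)/def2-SVP in the gas phase. The enthalpy of activation is the difference in enthalpy between the transition state and the starting point of the count, thermal terms included. For our saddle point that means a barrier of 11.6 kcal/mol in enthalpy above the separated molecules at ωB97M-V/def2-TZVP//B3LYP-D3(BJ)/def2-SVP in the gas phase. The next column is the free energy, where we write a barrier of 26.7 kcal/mol in free energy (harmonic, 1 atm) above the separated molecules at ωB97M-V/def2-TZVP//B3LYP-D3(BJ)/def2-SVP in the gas phase. How big is this step on the geometry level itself? There, going from electronic energy to free energy (harmonic, 1 atm) at B3LYP-D3(BJ)/def2-SVP in the gas phase raises the barrier, counted from the separated molecules, by 16.3 kcal/mol. Then we treat the low modes in the other way, and the computed value is a barrier of 26.8 kcal/mol in free energy (low modes after Grimme, 1 atm) above the separated molecules at ωB97M-V/def2-TZVP//B3LYP-D3(BJ)/def2-SVP in the gas phase. Last in this row is the standard state, and after changing it we read a barrier of 24.9 kcal/mol in free energy (low modes after Grimme, 1 M) above the separated molecules at ωB97M-V/def2-TZVP//B3LYP-D3(BJ)/def2-SVP in the gas phase.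

Now we turn to the second question on the board, the starting point of the count. For the other starting point we find a barrier of 17.4 kcal/mol in electronic energy above the complex of the two partners at ωB97M-V/def2-TZVP//B3LYP-D3(BJ)/def2-SVP in the gas phase. The same saddle point also shows a barrier of 19.9 kcal/mol in free energy (low modes after Grimme, 1 M) above the complex of the two partners at ωB97M-V/def2-TZVP//B3LYP-D3(BJ)/def2-SVP in the gas phase. How far apart do the two zeros lie on the geometry level? We find that counted from the complex of the two partners the barrier in electronic energy at B3LYP-D3(BJ)/def2-SVP in the gas phase is 11.7 kcal/mol higher than counted from the separated molecules. Keep basis-set superposition in mind: with a double-zeta basis, partners that sit close use each other's basis functions, so the complex and the saddle point both come out a few kcal/mol too low relative to the separated molecules.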